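`C[Si](C)(C)[CH:7]=[N+:5]=[N-:4].C[C:8]#[C:1]Br`

Start with the ring of five reacting atoms at the saddle point: C7, N5, N4, C1 and C8. Here is the reaction that passes through it: `C[Si](C)(C)[CH:7]=[N+:5]=[N-:4].C[C:8]#[C:1]Br>>C[Si](C)(C)[C@H:7]1[N:5]=[N:4][C:1](Br)=[C:8]1C`. The step drawn here, read from left to right, is a 1,3-dipolar cycloaddition of a diazo compound to an alkyne.

What do you have on the left? You have the diazo compound `C[Si](C)(C)[CH:7]=[N+:5]=[N-:4]` and the alkyne `CC#CBr`. Take the diazo compound atom by atom. C7 is its carbon end. It carries one hydrogen and a trimethylsilyl group, with the silicon bonded directly to C7, and a double bond joins it to N5. N5 is the central nitrogen and bears the formal positive charge. N4 is the terminal nitrogen, double-bonded to N5, and it bears the formal negative charge.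

Now the alkyne. Its triple bond runs between C8 and C1. What stands on those two carbons? C1 carries bromine, and C8 carries a methyl group.

Which end meets which? The new bond C7-C8 forms between the silyl-bearing carbon and the methyl-bearing carbon. The new bond N4-C1 forms between the terminal nitrogen and the bromine-bearing carbon. That makes two bonds that form, and none that breaks. C7-N5 drops to a single bond. C8-C1 drops to a double bond.

And what do you get on the right? The product is `C[C:8]1=[C:1](Br)[N:4]=[N:5][C@@H:7]1[Si](C)(C)C`, one ring that holds all five of those atoms. Walk round it. C7 is bonded to N5, N5 to N4 by a double bond, N4 to C1, C1 to C8 by a double bond, and C8 to C7. The formal charges on N5 and N4 are gone. C7 keeps its hydrogen and its trimethylsilyl group, and with N5 and C8 it now has four different substituents. C1 keeps its bromine and stands next to N4. C8 keeps its methyl group and stands next to C7. So the silicon-bearing carbon and the methyl-bearing carbon are neighbours in the ring, and the bromine sits on the carbon bonded to nitrogen.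

Counted from the complex of the two partners, the energies are electronic, at B3LYP-D3(BJ)/def2-SVP in the gas phase; how far a bond has come is measured by the share made of its change in Wiberg bond order from end to end of the path. The step has a barrier of 21.6 kcal/mol and a reaction energy of -53.2 kcal/mol. At the saddle point C7-C8 measures 2.31 Å (bond order 0.29) and N4-C1 measures 2.27 Å (bond order 0.26). On the mean the two forming bonds have come 24% of their way at the saddle point; the 233 steps of its class computed alike show a median of 27%, eight of ten between 23% and 30%: this step lies at the lower edge of that span, within a point of its end. Cut in two at their median reaction energy, -44.0 kcal/mol, these steps part so: the more downhill half has its saddle points at a median of 25%, the other half at 28%: in this class the bonds have come less far at the saddle points of the more downhill steps; this step is of the more downhill half. Three classes computed alike, in the order of their median reaction energies, each with that median and with the median of how far the bonds have come at its saddle points: this step's class, 233 steps: -44.0 kcal/mol, 27%; a 1,3-dipolar cycloaddition of a nitrone to an alkene, 415 steps: -20.9 kcal/mol, 39%; a [2+2] cycloreversion of a beta-lactam to an alkene and an isocyanate, 34 steps: +13.8 kcal/mol, 66%. Eight of ten or more of the steps of this step's class keep within 4 points of its median; allow for as much on a next step of the class; less far the more downhill that next step is.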